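Let us put on the board what the forecaster could see: the two reactants `C[NH:5][C:6]1=N[CH:9]1C` and `C[CH:3]=[CH2:4]`, the product `C[CH:3]([CH3:4])[CH:9](C)N=[C:6]=[N:5]C`, and the list of bonds that change. What it could not see is any number of the calculation, neither a length nor an energy.

We read the drawings ourselves. In the reactant, C9 and C6 sit in a three-membered ring with a nitrogen, and N5 stands outside that ring, bonded to C6 and carrying H5. In the product that ring is gone. C4-H5 forms and C9-C3 forms, while N5-H5 breaks and C9-C6 breaks. The six reacting atoms H5, C4, C3, C9, C6 and N5 make up a ring at the transition state.

Now the forecast. The forecaster reasoned that the opening of the small ring should give a large driving force. It reasoned that a product lying far below the reactants should mean a transition state that looks like the reactants. The hydrogen transfer was therefore expected to be only beginning, with the N-H bond stretched a little and the new bond from C4 to hydrogen still long. On the barrier, the forecaster argued that an alkene without any helping group should be a poor partner, and that this should keep the barrier from being small. It also thought that the release from the ring should keep the barrier under that of an ordinary reaction of this type.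

We turn to the calculation, geometry before energy. The saddle point has C4-H5 at 1.18 Å and C9-C3 at 2.43 Å and N5-H5 at 1.61 Å and C9-C6 at 1.59 Å at the transition state. For how far each bond has changed we need a definition: by bond order is meant the Wiberg bond order in the IAO basis, by charge the IAO charge, at B3LYP-D3(BJ)/def2-SVP on the data set's geometries. On the two bonds to hydrogen the calculation gives that N5-H5 has made 76% of its change in bond order at the transition state, and C4-H5 has made 70% of its change in bond order. On the two bonds at C9 it gives that C9-C3 has made 28% of its change in bond order, and C9-C6 has made 28% of its change in bond order. Between the two groups: at the transition state, C9-C6 is less advanced than N5-H5, and at the transition state, C9-C3 is less advanced than C4-H5. Over the whole set, the four forming and breaking bonds have made 51% of their change in bond order on average at the transition state, and the calculation gives a synchronicity of 0.70 at the transition state. The hydrogen itself carries a charge of 0.20 e on H5 at the transition state, between a charge of -0.37 e on N5 and a charge of -0.42 e on C4.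

Now we need energies, and a convention for them: unless something else is named, an energy here is an electronic energy at B3LYP-D3/TZVP in the gas phase, and a barrier is counted from the separate reactants, each as the data set optimised it on its own. Bond orders and charges are ours, at B3LYP-D3(BJ)/def2-SVP on the geometries of the RGD1 data set; the energies are that set's own, at B3LYP-D3/TZVP; the set assigned the saddle point to this reaction with a trained classifier, and it reports no path followed from it at a DFT level. For the climb the calculation gives a 48.2 kcal/mol barrier in electronic energy at B3LYP-D3/TZVP in the gas phase (above the separate reactants, each as the data set optimised it on its own). Between the two sides it gives a reaction energy of -44.2 kcal/mol in electronic energy at B3LYP-D3/TZVP in the gas phase (between the molecules of the two sides, each as the data set optimised it on its own). For the way back it gives a reverse barrier of 92.4 kcal/mol in electronic energy at B3LYP-D3/TZVP in the gas phase (above the product as the data set optimised it on its own).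

We go through the items one by one. On the height of the barrier: the blind forecast of 29.0 kcal/mol for the barrier in electronic energy at B3LYP-D3/TZVP in the gas phase (above the separate reactants, each as the data set optimised it on its own) lies 19.2 kcal/mol under the calculated value. On the breaking bond to hydrogen: the blind forecast of 1.20 Å for N5-H5 at the transition state is 0.41 Å shorter than the calculated value. On the forming bond to hydrogen: the forecast of 1.50 Å for C4-H5 is 0.32 Å longer than the calculated value. On the look of the saddle point: the blind forecast that the transition state would be early does not hold: the transition state is central.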